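`CC(=O)OCC[S:3]C.C1C[CH:2]([Br:6])C1`

S3 of `CC(=O)OCC[S:3]C` carries a methyl group and a two-carbon chain that ends at the oxygen of an ester group. The partner `C1C[CH:2]([Br:6])C1` is built on a four-membered ring. C2 is one of its ring carbons, and it bears Br6 and one hydrogen. The reaction as drawn is `CC(=O)OCC[S:3]C.C1C[CH:2]([Br:6])C1>>CC(=O)OCC[S@@+:3](C)[CH:2]1CCC1.[Br-:6]`. The step drawn here, read from left to right, is a bimolecular alkylation of a sulfide by an alkyl halide to a sulfonium salt. S3-C2 forms and C2-Br6 breaks. In the drawn products S3 carries three carbon groups and a formal positive charge, and Br6 stands alone as an anion.

From these structures the forecaster reasoned that S3 would attack C2 opposite Br6. The forecaster assumed that the ester group would lower the donor ability of S3 only slightly. The forecaster judged the ring at C2 to be the greater influence on the barrier. The forecaster argued that attack at a carbon of so small a ring would be hampered, and that a secondary carbon should react more slowly than a primary one. The barrier was expected to lie clearly above that of an open-chain secondary bromide. The forecaster reasoned that C2-Br6 would have to stretch before S3 could bond properly, and that a good leaving group would let this bond run slightly in front. The forecaster argued that charge separation would be only partly compensated by the medium, and that the transition state should therefore lie past the midpoint as a late one. The path was expected to run in one continuous stage, with no intermediate.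

Following the path calls for two conventions. Energies are given in electronic energy at B3LYP-D3(BJ)/ma-def2-SVP (with p functions on hydrogen) in a conductor-like polarizable continuum model of acetonitrile, unless something else is named, and a barrier is counted from the complex of the two partners; the geometries were optimised in that medium too. By bond order is meant the Wiberg bond order in the IAO basis.

For the atoms S3, C2 and Br6, at 24% of the stretch of the path in which the bonds change the electronic energy at B3LYP-D3(BJ)/ma-def2-SVP (with p functions on hydrogen) in a conductor-like polarizable continuum model of acetonitrile is 15.2 kcal/mol above the complex of the two partners, with S3-C2 at 2.96 Å (bond order 0.07), C2-Br6 at 2.42 Å (0.67).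

Where does the transition state lie? The transition state lies at 50% of the stretch of the path in which the bonds change. The blind forecast that the transition state would be late does not hold: the two forming and breaking bonds have made 48% of their change in bond order at the transition state, on average: by that measure (under 40% early, over 60% late) it is central; where it lies on the way, in per cent of the stretch, is another measure. Turning to the sequence of the two bonds, the blind forecast that C2-Br6 would change before S3-C2 along the path has the numbers leaning in its favour: the bond orders on either side of the transition state put C2-Br6 ahead, though the lead is not large enough on every measure for a firm call.

Two barrier heights belong to this saddle point. The calculation assigns it a 26.1 kcal/mol barrier in electronic energy above the complex of the two partners at ωB97M-V/def2-TZVP//B3LYP-D3(BJ)/ma-def2-SVP (with p functions on hydrogen) in a conductor-like polarizable continuum model of acetonitrile. The path itself carries a 20.5 kcal/mol barrier in electronic energy above the complex of the two partners at B3LYP-D3(BJ)/ma-def2-SVP (with p functions on hydrogen) in a conductor-like polarizable continuum model of acetonitrile. The blind forecast of 24.0 kcal/mol for the barrier in electronic energy above the complex of the two partners at B3LYP-D3(BJ)/ma-def2-SVP (with p functions on hydrogen) in a conductor-like polarizable continuum model of acetonitrile came out 3.5 kcal/mol too high. As for the shape of the path, the blind forecast that the path would run in one stage holds: along the path the bonds change in one stage.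

Past the saddle point, for S3-C2 and C2-Br6, at 74% of the stretch of the path in which the bonds change the electronic energy at B3LYP-D3(BJ)/ma-def2-SVP (with p functions on hydrogen) in a conductor-like polarizable continuum model of acetonitrile is 15.7 kcal/mol above the complex of the two partners, with S3-C2 at 2.35 Å (bond order 0.61), C2-Br6 at 2.96 Å (0.11).

The point at 74% of that stretch is not the path's end: its energy stands 22.6 kcal/mol above the minimum at the product end of the path. The whole step has a reaction energy in electronic energy between the minima at the two ends of the path at B3LYP-D3(BJ)/ma-def2-SVP (with p functions on hydrogen) in a conductor-like polarizable continuum model of acetonitrile that comes to -6.9 kcal/mol.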